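I write the step down as drawn: `c1(cc(ccc1)/C=C/C[C@H](C[C@@](OC)([O-:6])[NH+:7]1CCCC1)NC(c1ccc2ccccc2c1)=O)F.[nH:4]1cccc[c:5]1=[O:9]>>c1c2ccccc2ccc1C(=O)N[C@H](C/C=C/c1cc(ccc1)F)C[C@]([N:7]1CCCC1)([OH:6])OC.c1c[n:4][c:5]([OH:9])cc1`. The forecaster judged the substrate a high-energy species. It pictured a naked alkoxide held next to an ammonium centre on one carbon.

I pause on the drawing myself. The substrate has one tetrahedral carbon with four groups on it: a methoxy group, O6, N7 and a carbon chain. O6 carries a formal negative charge. N7 carries a formal positive charge and bears H7. N7 sits in a five-membered ring. The chain holds an amide and a fluorophenyl alkene, and I set it aside. The bonds I track lie elsewhere. The pyridone is a six-membered ring. N4 bears H4, and C5 bears O9 as a carbonyl oxygen. Four bonds are in play. O6-H4 forms and H7-O9 forms. N7-H7 breaks and N4-H4 breaks. In the products O6 bears the former H4, N7 is a neutral amine nitrogen, O9 bears the former H7 and N4 has no hydrogen.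

In kind, the step is a proton relay via 2-pyridone which converts a zwitterionic tetrahedral adduct into the neutral form.

Back to the forecaster. The forecaster reasoned that neutralising the two charges should release a great deal of energy. It expected that release to outweigh the price of the less stable pyridine tautomer. The forecaster inferred the height of the barrier from that release. It argued that the barrier would come mostly from the motion of two protons. The forecaster reasoned that O6 was by far the strongest base present. It expected H4 to be largely delivered to O6 at the saddle. O6-H4 should be a fairly short distance there. The remaining hurdle should be the transfer of H7 from N7 to O9. That transfer should be only partly complete at the transition state. H7-O9 should be a stretched contact there.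

I turn to the calculation. Before any number, one note: counting starts at the minimum at the start of the path, in gas-phase electronic energy; at the reactant end the molecules lie together as a single complex. The origin of energies and geometries is OrbMol v2, which is a neural network potential.

I ask for the height of the step. This step has a 4.1 kcal/mol barrier. The blind guess of 3.0 kcal/mol for the barrier ended up 1.1 kcal/mol too low. For the two sides I write down a reaction energy that comes to -1.6 kcal/mol between the path's two minima, with the products still together as one complex. At this level and between these minima, the step is downhill by less than the forecast of a large release suggested. A single arrangement and conformer of the partners was followed, and a lower one may exist.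

I want the geometry next. I begin with the pictures on either side of the saddle point. The reactant has N7-H7 measuring 1.04 Å at the reactant end of the path and an N4-H4 distance of 1.05 Å at the path's reactant end. The product has O6-H4 of length 0.99 Å at the product end and an H7-O9 distance of 1.00 Å at the product end.

Now the saddle point, on the two nitrogens. N4-H4 at the saddle point, 1.34 Å, is longer than N7-H7, 1.10 Å. I want bond orders next. The Wiberg bond orders come from GFN2-xTB. On the nitrogens I read an N7-H7 bond order of 0.70 in the transition structure and an N4-H4 bond order of 0.36. On the oxygens I read an O6-H4 bond order of 0.50 and an H7-O9 bond order of 0.19. At the pyridone ring I note an O9-C5 bond order of 1.38.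

Two lengths remain, and I take O6 now. The saddle point has an O6-H4 length of 1.15 Å in the transition state. The guess of 1.12 Å for O6-H4 ended up 0.03 Å too short. At O9 I read an H7-O9 distance of 1.50 Å at the saddle. The guess of 1.35 Å for H7-O9 was 0.15 Å too short. The potential was fitted to ωB97M-V in def2-TZVPD. To agree with DFT on like steps, the energy of the saddle point was lowered by three tenths of a kcal/mol. The electronic energies hold no zero-point energy, and a hydrogen moves in this step. A hydrogen bond that is not drawn joins a hydrogen on nitrogen of the substrate to O6 at the start.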